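`C[C:2](C)=[CH:7]C1CC1.C[C:6](=[O:9])[O:1][OH:10]>>C[C:2]1(C)[C@@H:7](C2CC2)[O:10]1.C[C:6]([OH:9])=[O:1]`

`C[C:2](C)=[CH:7]OC(F)(F)F.C[C:6](=[O:9])[O:1][OH:10]>>C[C:2]1(C)[C@H:7](OC(F)(F)F)[O:10]1.C[C:6]([OH:9])=[O:1]`

Taken from left to right as drawn, each of the two reactions is an epoxidation of an alkene by a peracid (the Prilezhaev reaction).

The cyclopropyl member and the trifluoromethoxy member share one partner on the left-hand side, the peracid, in which C6 carries O9 and O1, O1 is joined to O10, and O10 bears H10. The other partner in each member is an alkene with its double bond between C2 and C7. On the right-hand side stand an epoxide, a three-membered ring of C2, C7 and O10, and acetic acid, in which C6 carries O1 and O9, and O9 bears the former H10. The right-hand side has three bonds that the left-hand side lacks: C2-O10, C7-O10 and H10-O9. Gone are O10-H10 and O10-O1. C2-C7 drops to a single bond, C6-O9 drops to a single bond, and O1-C6 rises to a double bond. The one group that is changed stands on C7: a cyclopropyl ring, attached through one of its ring carbons, in the cyclopropyl member, and a trifluoromethoxy group, attached through its oxygen, in the trifluoromethoxy member. On both sides of each reaction this group is bonded directly to C7, an atom whose bonds change.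

Both reaction energies are defined alike: the difference between the separate, relaxed molecules of the two sides, with the left-hand side subtracted; the structures of reactants and products were optimised once, at B3LYP-D3(BJ)/def2-SVP, and both levels use them; lower means more negative or less positive, and a lower member is named only where the two differ by more than 1.0 kcal/mol; what is compared throughout is the electronic reaction energy in the gas phase. At M06-2X/def2-TZVP the cyclopropyl member shows a reaction energy of -56.1 kcal/mol, the trifluoromethoxy member one of -57.3 kcal/mol; the difference comes to 1.2 kcal/mol, and the lower value belongs to the trifluoromethoxy member. For the reaction energy at ωB97M-V/def2-TZVP the calculation returns -53.5 kcal/mol for the cyclopropyl member and -55.1 kcal/mol for the trifluoromethoxy member: the trifluoromethoxy member is lower in reaction energy by 1.6 kcal/mol. Run the trifluoromethoxy member's reaction forwards and the cyclopropyl member's backwards, on paper: the energy of that exchange is the trifluoromethoxy member's reaction energy less the cyclopropyl member's. The cyclopropyl member's reaction energy shifts by +2.6 kcal/mol between M06-2X/def2-TZVP and ωB97M-V/def2-TZVP; the trifluoromethoxy member's shifts by +2.2 kcal/mol; that takes the difference from -1.2 kcal/mol to -1.6 kcal/mol: a change of 0.4 kcal/mol. The count for this class covers 756 pairs built from 492 reactions: the median shift of a reaction energy is 3.1 kcal/mol in size, the median change of a difference 0.2 kcal/mol; eight in ten differences change by 0.4 kcal/mol or less; for the 420 pairs that can be ranked at M06-2X/def2-TZVP, the ranking at ωB97M-V/def2-TZVP is the same in 391, reversed in none and too close to call in 29; this pair is one of the pairs counted for the class. On a further pair from this class, the difference at M06-2X/def2-TZVP serves as the estimate at ωB97M-V/def2-TZVP, to within 0.4 kcal/mol eight times out of ten; in 391 of the 420 ranked pairs the lower member stays the same; one reaction energy alone shifts by 3.1 kcal/mol in the median, at least double the 0.2 kcal/mol of a difference; agreement between the two settings is counted; the accuracy of either level is a separate matter. Held against that rule, this pair's difference changes by 0.4 kcal/mol, within the rule's 0.4 kcal/mol; the trifluoromethoxy member stays the lower member, at M06-2X/def2-TZVP and at ωB97M-V/def2-TZVP.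

How often such an estimate holds was counted on some computed cases of the class; for further cases it may hold less often.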